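`[H]/N=[C:9](/N)[N+:3](O)(C=C)[O-:7]`

C9-O7 is the bond that forms in this reaction as drawn: `[H]/N=[C:9](/N)[N+:3](O)(C=C)[O-:7]>>[H]/N=[C:9](/N)[O:7][N:3](O)C=C`. N3-C9 is the bond that breaks. This step is classed by the bonds that change in it: a carbon-oxygen bond forms and a carbon-nitrogen bond breaks; the other members are steps that start from one molecule, taken from a public data set and computed anew, that share this pattern. In the steps of one class the same bonds change and the same ones share an atom; the members have at most 10 non-hydrogen atoms.

The reactant is a single open-chain molecule that carries two formal charges, plus on N3 and minus on O7. N3 is a four-bonded nitrogen. Its four partners are the oxide oxygen O7, a hydroxyl oxygen, the CH carbon of a vinyl group and C9. C9 holds a double bond to an imine nitrogen that bears one hydrogen, a single bond to an amino group, and its single bond to N3. O7 is bonded to N3 alone. In this step C9 moves from N3 onto O7, the neighbouring atom. At the saddle point, C9, N3 and O7 form a ring of three atoms. The product is neutral as drawn. The new C9-O7 bond makes O7 a bridge between C9 and N3. C9 now bears the imine nitrogen, the amino group and O7, while N3 is a three-bonded nitrogen bearing O7, the hydroxyl oxygen and the vinyl group.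

Geometries from B3LYP-D3(BJ)/def2-SVP; on them electronic energies in the gas phase, barriers from the minimum at the reactant end of the path. 26.4 kcal/mol at M06-2X/def2-TZVP, 26.5 kcal/mol at ωB97M-V/def2-TZVP: this step's barrier moves by +0.1 kcal/mol between the two. That move has a median of -2.1 kcal/mol in its class (145 steps computed alike) and runs from -3.2 kcal/mol to +0.1 kcal/mol in eight of ten: this step lies at the upper edge of that span. The class moves by -2.1 kcal/mol in the median, by less than its allowance; on a single step the median may help or not; for a next step of this class computed alike, add the class's median to its barrier at M06-2X/def2-TZVP and allow 2.2 kcal/mol either way for the barrier at ωB97M-V/def2-TZVP: the sum lay that near in eight of ten or more of the steps counted. Left as it stands, this step's 26.4 kcal/mol at M06-2X/def2-TZVP lies 0.1 kcal/mol from its barrier at ωB97M-V/def2-TZVP; adding the median gives 24.3 kcal/mol and leaves 2.2 kcal/mol: within the allowance; for this one step adding the median widens the miss. The 145 steps counted include this step.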